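Notes to self on the ring opening of `C=C1C(C)NNC1C`, labelled `C=[C:4]1[CH:6](C)[NH:5][NH:9][CH:2]1C`. Start with what sits where. The ring has five atoms: C4, C6, N5, N9 and C2. C4 carries the exocyclic methylene group and stands between C6 and C2. C6 and C2 each carry a methyl group and a hydrogen. N5 and N9 are neighbours, each with one hydrogen; N5 is joined to C6 and N9 to C2.

The products are `[H]/[N:9]=[NH+:5]/[CH-:6]C` and `C=[C:4]=[CH:2]C`. Two ring bonds go: C6-C4 breaks and C2-N9 breaks. In the four-carbon product C2-C4 rises to a double bond, so C4 ends up with two double bonds. In the other fragment N5-N9 rises to a double bond, N5 is drawn with a formal positive charge and C6 with a formal negative charge. The reacting atoms at the transition state form a ring of five atoms.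

What would one expect from the drawings alone? The forecaster reasoned that the three-atom fragment has nothing on it to stabilise its charges. It reasoned that the cumulated diene partner is costly too, so the fragmentation should run against the energy. From that the forecaster concluded that the saddle point should lie close to the products. On the sequence, the forecaster thought that C2-N9 is the weaker of the two breaking bonds. It reasoned that stretching it would put positive character on C2, where the neighbouring methylene unit on C4 could spread it. It thought that C6 would get no such relief, so C2-N9 was expected to go ahead of C6-C4. The forecaster pictured one continuous motion, and it expected no intermediate on the way. The barrier was expected to pay for two single bonds and a poorly stabilised fragment.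

Conventions before any number: energies are given in electronic energy at B3LYP-D3(BJ)/def2-SVP in the gas phase, unless something else is named, and a barrier is counted from the minimum at the reactant end of the path. Also, by bond order is meant the Wiberg bond order in the IAO basis, by charge the IAO charge.

Now walk the path. Near the reactant end, look at the two ring bonds that have to go: at 3% of the stretch of the path in which the bonds change the electronic energy at B3LYP-D3(BJ)/def2-SVP in the gas phase is 12.2 kcal/mol above the minimum at the reactant end of the path, with C6-C4 at 1.61 Å (bond order 0.94), C2-N9 at 1.67 Å (0.90). Next thing to look for is the top. The calculation gives a barrier of 62.8 kcal/mol in electronic energy above the minimum at the reactant end of the path at B3LYP-D3(BJ)/def2-SVP in the gas phase. On the same geometries it gives a barrier of 72.2 kcal/mol in electronic energy above the minimum at the reactant end of the path at ωB97M-V/def2-TZVP//B3LYP-D3(BJ)/def2-SVP in the gas phase. On the height: the blind forecast of 42.0 kcal/mol for the barrier in electronic energy above the minimum at the reactant end of the path at B3LYP-D3(BJ)/def2-SVP in the gas phase came out 20.8 kcal/mol too low.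

Where on the path is the top? The transition state lies at 63% of the stretch of the path in which the bonds change. On the position: the blind forecast that the transition state would be late holds: judged by how far the bond changes have come, the transition state is late.

How do the two breaking bonds compare there? At the transition state, C2-N9 and C6-C4 are about equally far along. On the sequence: the blind forecast that C2-N9 would change before C6-C4 along the path stays open: the calculation does not settle it.

Then go to the product end and check the same two distances: at 98% of the stretch of the path in which the bonds change the electronic energy at B3LYP-D3(BJ)/def2-SVP in the gas phase is 57.8 kcal/mol above the minimum at the reactant end of the path, with C6-C4 at 2.79 Å (bond order 0.05), C2-N9 at 2.67 Å (0.07). On the shape of the path: the blind forecast that the path would run in one stage holds: the path runs in one stage.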